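Looking at `[c:5]1([Cl:3])cccc(/C=C/S(c2ccc(F)cc2)(=O)=O)n1.C[S-:6]>>c1[c:5](nc(/C=C/S(c2ccc(F)cc2)(=O)=O)cc1)[S:6]C.[Cl-:3]` on our board, the forecaster thought of chloride as a good leaving group and of sulfur as a soft nucleophile of only moderate basicity. The change drawn is an attack by an anionic nucleophile on an aromatic carbon that bears a halogen. From those two traits the forecaster inferred that any addition adduct would be shallow or absent. It expected one concerted transition state with no stable intermediate. The forecaster reasoned that the ring nitrogen should take up the negative charge building as S6 adds. The forecaster judged that the vinyl sulfone could not accept that charge directly from its place meta to C5. It reasoned that the sulfone should still withdraw strongly through the ring. The forecaster thought that the fluoroaryl sulfone should spread the charge over a large polarizable region. These effects were expected to ease the barrier. Against them, the forecaster argued that the thiolate would have to give up its ion-dipole binding to the substrate. The forecaster judged this balance and wrote down a barrier.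

For the bonds, the forecaster concluded that exchanging chloride for the more basic thiolate should release energy. It reasoned that the transition state should therefore be somewhat early. The forecaster expected C5-S6 there to be long compared with the product. It thought that chloride should depart along with the addition, and that C5-Cl3 should therefore be stretched.

Now we turn to the calculation. OrbMol v2 (a neural network potential) produced both energies and geometries. Before we turn to energies, the zero is the partners' complex, with gas-phase electronic energy.

We ask first how high the step stands, and the calculation returns a 16.3 kcal/mol barrier. The blind forecast of 15.0 kcal/mol for the barrier turned out 1.3 kcal/mol too low. For the energy of the whole step, we write down a reaction energy of -29.3 kcal/mol from one end of the path to the other, the products staying together as one complex. The start is one located arrangement of the partners, in one conformer, which need not be the lowest.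

Next come the two bonds on the board. For these, Wiberg bond orders and charges were computed with GFN2-xTB. We take C5-S6, and in the product we see C5-S6 measuring 1.76 Å at the end of the path. The saddle point has C5-S6 measuring 2.36 Å at the saddle point. The forecast of 2.20 Å for C5-S6 turned out 0.16 Å too short. At that same saddle point we find C5-S6 with a bond order of 0.40, beside C5-Cl3 with a bond order of 0.90.

Now the other bond, C5-Cl3. In the reactant, the structure shows C5-Cl3 at 1.75 Å at the path's start. The computed saddle point shows C5-Cl3 measuring 1.79 Å at the transition state. The forecast of 2.02 Å for C5-Cl3 turned out 0.23 Å too long. The potential approximates ωB97M-V with def2-TZVPD. The energy of the saddle point was lowered by three tenths of a kcal/mol, to agree with DFT on steps of this kind.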